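Let us begin at the reactant end of the path, with the structures in front of you. The reaction as drawn is `O[CH2:4][C:6]#[C:9][NH2:5]>>O/[CH:4]=[CH:6]\[C-:9]=[NH2+:5]`. Take the left side atom by atom. A hydroxyl group stands on C4, and C4 carries two hydrogens, one of them named H4. C4 is joined to C6, C6 is triply bonded to C9, and C9 bears the amino group with its nitrogen N5.

Now read the right side and tell me: what has moved? H4 has gone from C4 to C6. C6-H4 is the one bond that forms, and C4-H4 is the one bond that breaks. The rest of the change lies in the carbon chain and at the nitrogen. C4-C6 gains double-bond character, C9-C6 drops to a single bond, and N5-C9 rises to a double bond. The drawing now puts a formal plus charge on N5 and a formal minus charge on C9. The oxygen stays on C4, and N5 keeps both of its hydrogens. At the transition state, C4, C6 and H4 form a ring of three atoms, and C9 and N5 stand outside that ring.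

So you have some questions to carry along. Where on the path does the transition state lie? How high is it? Is there an intermediate on the way? And do the two bonds to H4 change together or one after the other?

You need two conventions for what comes next. Throughout, energies are given in electronic energy at B3LYP-D3(BJ)/def2-SVP in the gas phase, unless something else is named, and a barrier is counted from the minimum at the reactant end of the path. Also, charges are IAO charges and bond orders are Wiberg bond orders in the IAO basis.

Put your eye on H4 and its two carbon neighbours: at 2% of the stretch of the path in which the bonds change the electronic energy at B3LYP-D3(BJ)/def2-SVP in the gas phase is 23.0 kcal/mol above the minimum at the reactant end of the path, with C6-H4 at 1.79 Å (bond order 0.04), C4-H4 at 1.14 Å (0.86).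

Now go to the top of the pass. Where is it? The transition state lies at 50% of the stretch of the path in which the bonds change, and judged by how far the bond changes have come, the transition state is central. And how high is it? The climb comes out as a barrier of 51.7 kcal/mol in electronic energy above the minimum at the reactant end of the path at B3LYP-D3(BJ)/def2-SVP in the gas phase. Beside it stands a barrier of 55.7 kcal/mol in electronic energy above the minimum at the reactant end of the path at ωB97M-V/def2-TZVP//B3LYP-D3(BJ)/def2-SVP in the gas phase.

Does an intermediate interrupt the way? The path runs in one stage.

What about the two bonds to H4, together or one after the other? For each one, look for the place where it passes the middle of its own change. C6-H4 reaches half of its change at 52% of the stretch of the path in which the bonds change, and C4-H4 reaches half of its change at 46% of that stretch.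

Now go beyond the saddle point and look at the same pair of bonds once more: at 75% of the stretch of the path in which the bonds change the electronic energy at B3LYP-D3(BJ)/def2-SVP in the gas phase is 41.4 kcal/mol above the minimum at the reactant end of the path, with C6-H4 at 1.16 Å (bond order 0.74), C4-H4 at 1.67 Å (0.14). The point at 75% of that stretch is not the path's end: its energy stands 36.7 kcal/mol above the minimum at the product end of the path. The step as a whole comes with a 4.7 kcal/mol reaction energy in electronic energy between the minima at the two ends of the path at B3LYP-D3(BJ)/def2-SVP in the gas phase.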